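`[F:1][C:4][F:2].COc1ccc(C(C)(C)[C:5]#[CH:6])cc1>>COc1ccc(C(C)(C)[C:5]2=[CH:6][C:4]2([F:1])[F:2])cc1`

`[F:1][C:4][F:2].COc1ccccc1C(C)(C)[C:5]#[CH:6]>>COc1ccccc1C(C)(C)[C:5]1=[CH:6][C:4]1([F:1])[F:2]`

One class holds both reactions shown: taken from left to right as drawn, either one is an addition of a singlet carbene to an alkyne (a cyclopropene forms).

One change separates the two reactions: the methoxy group of the 4-methoxyphenyl member stands on the ring carbon para to the carbon that carries the side chain, and in the 2-methoxyphenyl member it stands on the ring carbon ortho to that carbon. In each member the left-hand side holds two separate molecules, difluorocarbene and a terminal alkyne. The carbene carbon C4 bears F1 and F2. The alkyne has its triple bond between C5 and C6; C6 bears a hydrogen, and C5 is bonded to a quaternary carbon that carries two methyl groups and the aryl ring. The right-hand side of each member is a single molecule with a three-membered ring. The atoms of that ring are C4, C5 and C6. Two bonds form in both members, C4-C6 and C4-C5, and no bond of the left-hand side is gone. C6-C5, drawn triple on the left-hand side, is drawn double on the right-hand side. The methoxy group stands on none of C4, C5 and C6, and on no atom next to them. Counted along the bonds from C5, the methoxy oxygen of the 2-methoxyphenyl member lies four bonds away, and that of the 4-methoxyphenyl member six bonds away.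

Reactants and products keep their gas-phase structures, and the solvent model is applied to these in a single-point calculation; two reaction energies within 1.0 kcal/mol of each other are too close to call; otherwise the more negative one is named as the lower; only the medium changes; the reaction energies stay electronic and at B3LYP-D3(BJ)/def2-SVP; one definition serves both members: right-hand side less left-hand side, taken between the separate, relaxed molecules of the two sides.

The 4-methoxyphenyl member has a reaction energy of -58.7 kcal/mol in the gas phase, the 2-methoxyphenyl member one of -60.1 kcal/mol; the difference comes to 1.4 kcal/mol, and the lower value belongs to the 2-methoxyphenyl member.

The 4-methoxyphenyl member's reaction energy in a conductor-like polarizable continuum model of toluene amounts to -58.4 kcal/mol, the 2-methoxyphenyl member's to -59.9 kcal/mol; the difference comes to 1.5 kcal/mol, and the lower value belongs to the 2-methoxyphenyl member.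

Run the 2-methoxyphenyl member's reaction forwards and the 4-methoxyphenyl member's backwards, on paper: the energy of that exchange is the 2-methoxyphenyl member's reaction energy less the 4-methoxyphenyl member's.

Between the gas phase and the conductor-like model of toluene the shifts in reaction energy are +0.3 kcal/mol for the 4-methoxyphenyl member, +0.2 kcal/mol for the 2-methoxyphenyl member; that takes the difference from -1.4 kcal/mol to -1.5 kcal/mol: a change of 0.1 kcal/mol.

From 135 reactions of this class 177 pairs were formed and counted: a pair's difference changes by a median of 0.2 kcal/mol, against 0.3 kcal/mol for a reaction energy alone, both as sizes; in eight pairs out of ten the change is 0.4 kcal/mol or less; a lower member is named in the gas phase in 79 pairs; in the conductor-like model of toluene that member stays lower in 72, gives way in none, and the call is too close in 7; this pair is part of that count.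

For a pair of the class that was not counted, no correction is applied: the difference in the gas phase is taken over in the conductor-like model of toluene, and eight times out of ten that misses by 0.4 kcal/mol or less; in 72 of the 79 ranked pairs the lower member stays the same; for a single reaction energy the median shift is 0.3 kcal/mol, above the difference's 0.2 kcal/mol yet under two times that; whether the continuum model is right in itself, these counts do not say.

This pair's own difference changes by 0.1 kcal/mol between the two settings, within the rule's 0.4 kcal/mol; and the 2-methoxyphenyl member keeps the lower reaction energy from the gas phase to the conductor-like model of toluene.

How often such an estimate holds was counted on some computed cases of the class; for further cases it may hold less often.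

On the same geometries the more reliable ωB97M-V/def2-TZVP gives gas-phase reaction energies of -51.2 kcal/mol for the 4-methoxyphenyl member and -52.7 kcal/mol for the 2-methoxyphenyl member.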